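The reacting atoms of `C[C:9]1=[C:3](N)C[C:7](=O)[O:1]1>>C[C:9](=[O:1])[C@:3]1(N)C[C:7]1=O` carry a methyl group on C9, an amino group on C3 and a carbonyl oxygen on C7, and a methylene group stands between C3 and C7. Sorted by what happens to the bonds, this step stands with steps that start from one molecule, from a public data set, recomputed alike, in which likewise a carbon-carbon bond forms, a carbon-oxygen bond breaks, a carbon-oxygen single bond becomes a double bond and a carbon-carbon double bond becomes a single bond. The class takes in which changing bonds share an atom and leaves out all else in a structure; in size the members go up to 10 non-hydrogen atoms.

What is the starting molecule? It is a five-membered lactone, whose ring runs through C9, C3, the methylene carbon, C7 and O1. O1 joins the carbonyl carbon C7 to C9. The C9-C3 double bond lies inside the ring, with O1 at one end and the amino group at the other.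

Which bonds change? C7-O1 breaks, and the lactone ring opens there. C7-C3 forms in the same step. C9-O1 rises to a double bond, and C9-C3 drops to a single bond. At the saddle point the reacting atoms C7, C3, C9 and O1 form a ring of four atoms.

What is new in the product? The new C7-C3 bond closes a three-membered ring of C3, C7 and the methylene carbon, a cyclopropanone with C7 as its ketone carbon. C3 is now a stereocentre and bears the amino group and an acetyl group, whose carbonyl carbon is C9 and whose carbonyl oxygen is O1.

Counted from the minimum at the reactant end of the path: electronic energies, gas phase, geometries from B3LYP-D3(BJ)/def2-SVP throughout. This step's barrier is 55.5 kcal/mol at B3LYP/def2-SVP and 55.3 kcal/mol at B3LYP-D3(BJ)/def2-SVP: it moves by -0.2 kcal/mol. For that change the class's median is -0.6 kcal/mol over 82 steps computed alike; eight of ten lie between -1.8 kcal/mol and -0.1 kcal/mol; this step lies inside that span. The class's median move, -0.6 kcal/mol, is smaller than the allowance, so it is the allowance that counts; for a next step computed alike expect the barrier at B3LYP-D3(BJ)/def2-SVP within 1.2 kcal/mol of its barrier at B3LYP/def2-SVP plus the class's median: the sum lay that near in eight of ten or more of the steps counted. This step's own barriers, 55.5 kcal/mol at B3LYP/def2-SVP and 55.3 kcal/mol at B3LYP-D3(BJ)/def2-SVP, differ by 0.2 kcal/mol; adding the median gives 54.9 kcal/mol and leaves 0.4 kcal/mol: within the allowance; on this step the median added makes the miss larger, not smaller. The 82 steps counted include this step.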